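A forecaster working blind has the drawn structures, the bonds that change, the level and the medium in view; it has no energy, no length and no orbital from the calculation. The reaction as drawn is `CS(=O)(=O)[N:2]=[N+:3]=[N-:7].CC(C)(C)OC[C:9]#[CH:4]>>CC(C)(C)OC[c:9]1[n:7][n:3][n:2](S(C)(=O)=O)[cH:4]1`. The step drawn here, read from left to right, is a 1,3-dipolar cycloaddition of an azide to an alkyne. Partner A is `CS(=O)(=O)[N:2]=[N+:3]=[N-:7]`, which bears N2, N3 and N7, and partner B is `[CH:4]#[C:9]COC(C)(C)C`, which bears C4 and C9. Partner A carries a methanesulfonyl group on N2, and N2, N3 and N7 make up an unbranched chain. Partner B ends in a triple bond between C9 and C4; C4 bears a hydrogen, and C9 bears a methylene group that leads through oxygen to a tert-butyl group. Two bonds form, N2-C4 and N7-C9. The product is a five-membered ring of three nitrogens and two carbons, with the methanesulfonyl group on one ring nitrogen and the tert-butoxymethyl group on one ring carbon. The drawings leave open how high the climb is, how long the forming bonds are at the saddle point, and where along the path that point lies.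

The forecaster reasoned that the methanesulfonyl group would withdraw electron density strongly from the azide and would lower its empty orbital. It reasoned that the tert-butoxymethyl group would act as a weak donor and would raise the filled orbital of the alkyne slightly. The forecaster concluded that the filled orbital of the alkyne and the empty orbital of the azide should be the dominant pair, and that the barrier should come out below that of a plain azide and alkyne. Both partners would have to bend out of linearity and give up some pi stabilization before the new bonds gained much strength, and the forecaster judged that this cost should keep the step intrinsically slow. For the geometry, the forecaster reasoned that the sulfonyl group would polarize the azide so that N2-C4 would run ahead of N7-C9 and be the shorter of the two. Both forming bonds were expected to stay long compared with their final lengths, and the alkyne was expected to bend only modestly. From this the forecaster concluded that the transition state would be central.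

The calculation now takes up the same structures. What follows is electronic energy at ωB97M-V/def2-TZVP on geometries from B3LYP-D3(BJ)/def2-SVP in the gas phase wherever nothing else is named, with each barrier counted from the complex of the two partners. The placing of the frontier orbitals comes next. Partner A has the HOMO of partner A at -8.2 eV at B3LYP-D3(BJ)/def2-SVP and the LUMO of partner A at -2.1 eV at B3LYP-D3(BJ)/def2-SVP. Partner B has the HOMO of partner B at -7.2 eV at B3LYP-D3(BJ)/def2-SVP and the LUMO of partner B at 0.7 eV at B3LYP-D3(BJ)/def2-SVP. Across the two partners, the gap from the HOMO of partner B to the LUMO of partner A at B3LYP-D3(BJ)/def2-SVP, 5.1 eV, is smaller than the gap from the HOMO of partner A to the LUMO of partner B at B3LYP-D3(BJ)/def2-SVP, 8.9 eV.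

The price of reaching the saddle point can be split by partner. The electronic distortion energy of partner A at B3LYP-D3(BJ)/def2-SVP in the gas phase, 22.1 kcal/mol, is larger than that of partner B, 6.5 kcal/mol. Set against this stands an electronic interaction energy of -16.3 kcal/mol between the two distorted partners at the transition state at B3LYP-D3(BJ)/def2-SVP in the gas phase. The 22.1 kcal/mol of electronic energy to distort partner A, the 6.5 kcal/mol of electronic energy to distort partner B and the electronic interaction energy of -16.3 kcal/mol between them add up to the barrier of 12.3 kcal/mol in electronic energy above the separated molecules at B3LYP-D3(BJ)/def2-SVP in the gas phase. From the complex, the step carries a barrier of 25.7 kcal/mol in electronic energy above the complex of the two partners at ωB97M-V/def2-TZVP//B3LYP-D3(BJ)/def2-SVP in the gas phase. The blind forecast of 24.0 kcal/mol for the barrier in electronic energy above the complex of the two partners at ωB97M-V/def2-TZVP//B3LYP-D3(BJ)/def2-SVP in the gas phase was 1.7 kcal/mol too low, which counts as a hit. The path ends in the product, with a reaction energy of -61.0 kcal/mol in electronic energy between the minima at the two ends of the path at ωB97M-V/def2-TZVP//B3LYP-D3(BJ)/def2-SVP in the gas phase. The path runs in one stage.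

Now the forming bonds. The optimised structure has an N2-C4 distance of 2.18 Å at the transition state. The forecast of 2.15 Å for N2-C4 was 0.03 Å too short, which counts as a hit. At the other end of the azide chain stands an N7-C9 distance of 2.20 Å. The forecast of 2.30 Å for N7-C9 was 0.10 Å too long, which counts as a hit. N2-C4 at the transition state, 2.18 Å, and N7-C9, 2.20 Å, are about the same. The same bonds then settle at an N2-C4 distance of 1.37 Å at the product end of the path and an N7-C9 distance of 1.37 Å.

By bond order is meant the Wiberg bond order in the IAO basis, by charge the IAO charge, at B3LYP-D3(BJ)/def2-SVP. Between the partners, partner B has given up 0.07 e of charge at the transition state, and partner A has taken up 0.07 e of charge at the transition state. The sulfonyl-bearing nitrogen shows -0.54 e on N2 at the reactant end of the path and -0.46 e on N2 at the transition state. The terminal alkyne carbon shows -0.22 e on C4 at the reactant end of the path and -0.18 e on C4 at the transition state. The old multiple bonds stand at an N3-N7 bond order of 2.18 and a C4-C9 bond order of 2.53. The bond order of N2-C4 at the transition state, 0.27, and that of N7-C9, 0.29, are about the same. At the transition state, N2-C4 and N7-C9 are about equally far along, with a synchronicity of 1.00 at the transition state. Along the path N2-C4 and N7-C9 change together. The two forming bonds have made 22% of their change in bond order on average at the transition state. The blind forecast that the transition state would be central does not hold: this is an early transition state.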